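Let us put the step on the board and look at it for a while: `CC(=O)/[C:1]([CH:3]=[CH2:11])=[CH:2]/[CH:4]=[CH:7]\[CH3:6]>>CC(=O)[C:1](=[CH:3]/[CH3:11])/[CH:2]=[CH:4]\[CH:7]=[CH2:6]`. The forecaster thought of a hydrogen crossing a conjugated triene from one end to the other. As drawn, from left to right, this step is a [1,7]-sigmatropic hydrogen shift.

Let us read the drawing slowly, atom by atom. On the left, C6 is a methyl carbon carrying three hydrogens, and H6 is one of them. From C6 we walk along the chain to C7, then C4, C2, C1, C3 and C11, which makes seven carbons in a row, with C11 as a methylene end carrying two hydrogens. On the right the count is reversed: C11 carries three hydrogens, the former H6 among them, and C6 carries two. So H6-C6 breaks and H6-C11 forms. Along the chain each double bond moves by one position. C6-C7, C4-C2 and C1-C3 each rise to a double bond. C7-C4, C2-C1 and C3-C11 each drop to a single bond. The acetyl group stands on C1 and is drawn alike on both sides, and C1 has C2, C3 and the acetyl carbon as its neighbours.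

What would somebody make of this with only the structures in hand? The forecaster reasoned that both sides were acetyl-substituted trienes with essentially the same degree of conjugation. The forecaster argued that the acetyl group would withdraw electron density on both sides, so it should neither strongly favour nor disfavour the shift. The step should then be close to thermoneutral, and the transition state should stand in the middle of the path. The forecaster pictured the hydrogen midway between the two end carbons, with the chain twisted into a helix to let it pass from one face to the other. The two partial bonds to hydrogen should be of nearly equal length, with H6-C11 expected to be marginally longer than H6-C6. The forecaster judged that the helical arrangement would cost some conjugation, and it reasoned that this cost would set the height of the barrier.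

Now we turn to the calculation, and we begin at the saddle point itself. The optimised structure there has a single imaginary frequency of 1490i cm-1. The path has a single stage.

How far apart do the two end carbons hold the hydrogen? We begin at the end it leaves, where the calculation has H6-C6 at 1.11 Å at the reactant end of the path, and at the saddle point we read H6-C6 at 1.38 Å at the transition state. The forecast of 1.40 Å for H6-C6 is 0.02 Å longer than the calculated value and counts as a hit. Over at the receiving end, the product carries H6-C11 at 1.11 Å at the product end of the path, and the saddle point has H6-C11 at 1.37 Å at the transition state. The forecast of 1.43 Å for H6-C11 is 0.06 Å longer than the calculated value and counts as a hit. H6-C11 at the transition state, 1.37 Å, and H6-C6, 1.38 Å, are about the same.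

Lengths are one measure, and we want a second one on the board beside them. By bond order is meant the Wiberg bond order in the IAO basis, by charge the IAO charge, at B3LYP-D3(BJ)/def2-SVP. The two partial bonds to hydrogen show an H6-C6 bond order of 0.45 at the transition state and an H6-C11 bond order of 0.45. The bonds drawn single along the chain on the left stand at a C6-C7 bond order of 1.38, a C4-C2 bond order of 1.44 and a C1-C3 bond order of 1.39. Those drawn double on the left stand at a C7-C4 bond order of 1.43, a C2-C1 bond order of 1.36 and a C3-C11 bond order of 1.39.

Let us also write the charges next to the atoms that trade the hydrogen. H6 carries 0.15 e on H6 at the reactant end of the path and 0.16 e on H6 at the transition state. For C6 we write -0.39 e on C6 at the reactant end of the path and -0.33 e on C6 at the transition state, and for C11 we write -0.28 e on C11 at the reactant end of the path and -0.33 e on C11 at the transition state.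

How far has each of the two bonds come? H6-C6 has covered 52% of the way to its product bond order, and H6-C11 has covered 48% of the way to its product bond order. On average the two forming and breaking bonds stand at 50% of their change in bond order, and at the transition state, H6-C6 and H6-C11 are about equally far along. Of the stretching of the two forming and breaking bonds in the imaginary mode, H6-C6 makes up 50%. As for the place of the saddle point on the path, the blind forecast that the transition state would be central holds: the saddle point is central.

That leaves the energies, and we take them slowly. What follows is electronic energy at ωB97M-V/def2-TZVP on geometries from B3LYP-D3(BJ)/def2-SVP in the gas phase wherever nothing else is named, with each barrier counted from the reactant at its lowest located minimum. For the whole step we have a reaction energy in electronic energy between the separate, relaxed molecules of the two sides at ωB97M-V/def2-TZVP//B3LYP-D3(BJ)/def2-SVP in the gas phase that comes to -2.6 kcal/mol. The climb to the saddle point comes out as a barrier in electronic energy above the reactant at its lowest located minimum at ωB97M-V/def2-TZVP//B3LYP-D3(BJ)/def2-SVP in the gas phase that comes to 25.2 kcal/mol. The blind forecast of 25.0 kcal/mol for the barrier in electronic energy above the reactant at its lowest located minimum at ωB97M-V/def2-TZVP//B3LYP-D3(BJ)/def2-SVP in the gas phase lies 0.2 kcal/mol under the calculated value and counts as a hit.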